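On seeing `[H]/[N:4]=[C:2](\C)C(C)N.O=[CH2:5]>>CC(N)[CH:2](C)[NH:4][CH:5]=O`, the forecaster thought of a four-centre addition of a formyl carbon-hydrogen bond across a carbon-nitrogen double bond. Partner A is `[CH2:5]=O`, which bears C5 and H5, and partner B is `[H]/[N:4]=[C:2](\C)C(C)N`, which bears C2 and N4. In partner A, C5 carries the oxygen and two hydrogens, H5 being one of them. In partner B, C2 carries a methyl group and a carbon that bears the amino group, and N4 carries one hydrogen. Two bonds form, C2-H5 and N4-C5, and one breaks, C5-H5, while C2-N4 drops to a single bond. C5 keeps its oxygen, so the product has that oxygen on the carbon now joined to N4. The reacting atoms C2, N4, C5 and H5 form a ring of four atoms at the transition state.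

The forecaster reasoned that no catalyst, base or proton relay would be there to help. It reasoned that H5 would have to cross this ring in one concerted motion. The forecaster argued that a migrating hydrogen would reach a nearly linear arrangement only with difficulty. It thought that the new carbon-nitrogen bond would have to form while C5 was still bound to H5. It concluded that the four-atom ring itself should set the height of the barrier. The forecaster expected H5 to stand roughly midway in its transfer at the transition state. It expected N4-C5 to be still long at that point, because carbon-nitrogen bonding should lag behind the hydrogen motion. The forecaster concluded that a strongly exothermic reaction set against the cost of the ring should give a central transition state.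

Now the calculation, starting with the height of the climb. The level is ωB97M-V/def2-TZVP//B3LYP-D3(BJ)/def2-SVP in the gas phase and the energies are given in electronic energy, unless something else is named; a barrier is counted from the separated molecules. A first figure for the climb is a barrier of 38.8 kcal/mol in electronic energy above the separated molecules at B3LYP-D3(BJ)/def2-SVP in the gas phase. The main figure is a barrier of 41.9 kcal/mol in electronic energy above the separated molecules at ωB97M-V/def2-TZVP//B3LYP-D3(BJ)/def2-SVP in the gas phase. The blind forecast of 56.0 kcal/mol for the barrier in electronic energy above the separated molecules at ωB97M-V/def2-TZVP//B3LYP-D3(BJ)/def2-SVP in the gas phase was 14.1 kcal/mol too high.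

How much does each partner have to change shape to reach the saddle point? The electronic distortion energy of partner B at B3LYP-D3(BJ)/def2-SVP in the gas phase, 12.4 kcal/mol, is smaller than that of partner A, 24.7 kcal/mol. Once in those shapes, the two meet with an electronic interaction energy of 1.6 kcal/mol between the two distorted partners at the transition state at B3LYP-D3(BJ)/def2-SVP in the gas phase.

Which way does charge pass between them? The frontier orbitals come next. Partner A brings the HOMO of partner A at -7.4 eV at B3LYP-D3(BJ)/def2-SVP and the LUMO of partner A at -1.3 eV at B3LYP-D3(BJ)/def2-SVP. Partner B brings the HOMO of partner B at -6.6 eV at B3LYP-D3(BJ)/def2-SVP and the LUMO of partner B at 0.2 eV at B3LYP-D3(BJ)/def2-SVP. The gap from the HOMO of partner B to the LUMO of partner A at B3LYP-D3(BJ)/def2-SVP, 5.3 eV, is smaller than the gap from the HOMO of partner A to the LUMO of partner B at B3LYP-D3(BJ)/def2-SVP, 7.5 eV. For the charges and bond orders ahead, bond orders are Wiberg bond orders in the IAO basis and charges are IAO charges, at B3LYP-D3(BJ)/def2-SVP. Partner B has given up 0.12 e of charge at the transition state, and partner A has taken up 0.12 e of charge at the transition state. Atom by atom, the migrating hydrogen shows H5 with a charge of 0.10 e at the reactant end of the path and H5 with a charge of 0.04 e at the transition state. The formyl carbon shows C5 with a charge of 0.16 e at the reactant end of the path and C5 with a charge of 0.20 e at the transition state. The nitrogen shows N4 with a charge of -0.44 e at the reactant end of the path and N4 with a charge of -0.49 e at the transition state.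

Next, the geometry at the top of the path. The optimised saddle point has a single imaginary frequency of 1065i cm-1, and the path has a single stage. C2-H5 makes up 69% of the stretching of the three forming and breaking bonds in the imaginary mode, and C5-H5 makes up 24% of the stretching of the three forming and breaking bonds in the imaginary mode. N4-C5 makes up 7% of the stretching of the three forming and breaking bonds in the imaginary mode.

Then the three bonds, one at a time. The new bond to hydrogen is seen at two points, as C2-H5 measuring 1.10 Å at the product end of the path and C2-H5 measuring 1.62 Å at the transition state. The forecast of 1.48 Å for C2-H5 was 0.14 Å too short. The bond from nitrogen to the formyl carbon comes as N4-C5 measuring 1.36 Å at the product end of the path and N4-C5 measuring 1.70 Å at the transition state. The forecast of 1.90 Å for N4-C5 was 0.20 Å too long. The bond that H5 is leaving runs from C5-H5 measuring 1.11 Å at the reactant end of the path to C5-H5 measuring 1.26 Å at the transition state.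

How far has each bond come? The ring shows C2-H5 with a bond order of 0.23, N4-C5 with a bond order of 0.62 and C5-H5 with a bond order of 0.60. The double bond of partner B as drawn appears as C2-N4 with a bond order of 1.20. C2-H5 has made 25% of its change in bond order, and N4-C5 has made 48% of its change in bond order. C5-H5 has made 35% of its change in bond order. The forecast that carbon-nitrogen bonding would lag behind the hydrogen motion does not hold: by this measure N4-C5 is ahead of both bonds to H5. On average the three forming and breaking bonds stand at 36% of their change in bond order. The step carries a synchronicity of 0.83 at the transition state. The blind forecast that the transition state would be central does not hold: the saddle point is early.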